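The groups at the reacting atoms can be read straight from the drawing of this case, `C/[CH:8]=[CH:6]/[CH:2]=[CH:5]\[C:9](C1CCC1)=[C:7]=O>>C[C@H:8]1[CH:6]=[CH:2][CH:5]=[C:9](C2CCC2)[C:7]1=O`.

The step drawn here, read from left to right, is a six-electron ring closure of a dienylketene to a cyclohexa-2,4-dienone.

What can be discussed from the structures alone is confined to what the two drawings fix: the ends of the step, and the atoms and groups at those ends. Two of the six carbons that change their bonds carry an alkyl group. C8, the terminal alkene carbon of the open chain, bears a methyl group and one hydrogen. C9, at the other end of the conjugated chain, bears a cyclobutyl group and is doubly bonded to C7, the ketene carbon, which carries the oxygen. The inner atoms C6, C2 and C5 each bear one hydrogen and nothing else.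

In the reactant `C/[CH:8]=[CH:6]/[CH:2]=[CH:5]\[C:9](=[C:7]=O)C1CCC1`, the chain runs from C8 through C6, C2, C5 and C9 to C7. Double bonds join C8 to C6, C2 to C5 and C9 to C7, and single bonds join C6 to C2 and C5 to C9.

In the product `C[C@H:8]1[CH:6]=[CH:2][CH:5]=[C:9](C2CCC2)[C:7]1=O`, the new bond C7-C8 joins the two ends of this chain. The chain atoms now make up a six-membered carbocycle. As drawn, one bond forms and none breaks. The remaining changes are changes of order around the chain: C6-C8 drops to a single bond, C2-C6 rises to a double bond, C5-C2 drops to a single bond, C9-C5 rises to a double bond, and C7-C9 drops to a single bond.

The carbon-oxygen double bond stays in place, and the ketene carbon C7 becomes the ketone carbon of the ring. C8 becomes a stereocentre, drawn with one configuration, and holds the methyl group, its hydrogen, C6 and C7. The cyclobutyl group stays on C9, now an alkene carbon of the ring, and none of the bonds of its own four-membered ring changes. In the product, C8 and C9 are the two ring atoms bonded to C7, so the methyl group and the cyclobutyl group stand on the two atoms flanking the ketone carbon.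

At B3LYP-D3(BJ)/def2-SVP in the gas phase: electronic energies, counted from the minimum at the reactant end of the path; a bond's progress is the share made of its change in Wiberg bond order between the path's two ends.

5.6 kcal/mol is the barrier, -30.5 kcal/mol the reaction energy.

The saddle point has C7-C8 at 2.22 Å (bond order 0.27).

The forming bond has come 27% of its way at the saddle point; the 138 steps of its class computed alike show a median of 27%, eight of ten between 25% and 29%: this step lies inside that span.

Of these steps the half with a reaction energy of -29.2 kcal/mol or under has its saddle points at a median of 25%, the other half at 28%: in this class the bonds have come less far at the saddle points of the more downhill steps; this step is of the more downhill half.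

Three classes computed alike, in the order of their median reaction energies, each with that median and with the median of how far the bonds have come at its saddle points: a 1,3-dipolar cycloaddition of a nitrile ylide to an alkene, 168 steps: -61.8 kcal/mol, 23%; this step's class, 138 steps: -29.2 kcal/mol, 27%; a [1,5]-sigmatropic hydrogen shift, 624 steps: -1.7 kcal/mol, 49%.

In this step's class the bonds have come within 2 points of the class's median in eight of ten or more of the steps: so much to allow for on a next step of the class; less far the more downhill that next step is. At the more reliable ωB97M-V/def2-TZVP the median reaction energy for the 1,3-dipolar cycloaddition of a nitrile ylide to an alkene would be about -70 kcal/mol in place of -61.8 kcal/mol.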